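`C/[CH:9]=[CH:10]\CO.FC(F)(F)[C:2](=[O:1])[O:3][OH:8]>>C[C@@H:9]1[C@H:10](CO)[O:8]1.FC(F)(F)[C:2]([OH:1])=[O:3]`

`CO/[CH:10]=[CH:9]\C.FC(F)(F)[C:2](=[O:1])[O:3][OH:8]>>CO[C@@H:10]1[C@H:9](C)[O:8]1.FC(F)(F)[C:2]([OH:1])=[O:3]`

The two reactions shown share their class: either one, taken from left to right as drawn, is an epoxidation of an alkene by a peracid (the Prilezhaev reaction).

The hydroxymethyl member and the methoxy member have the same peracid on the left-hand side and the same carboxylic acid, trifluoroacetic acid, on the right-hand side. Beside the peracid stands an alkene with the double bond C9-C10 and a methyl group on C9. Each right-hand side holds an epoxide in place of the alkene, a three-membered ring of two carbons and one oxygen. Three bonds are new on the right-hand side: C9-O8 and C10-O8, which close the ring at O8, and H8-O1, which puts the hydrogen on the former carbonyl oxygen. Two bonds are gone: O8-H8 and O8-O3. C9-C10 drops to a single bond, C2-O1 drops to a single bond, and O3-C2 rises to a double bond. The one group that is changed stands on C10. In the hydroxymethyl member it is joined to C10 through its carbon, with the hydroxyl oxygen one bond beyond that carbon; in the methoxy member it is joined to C10 through its oxygen, with the methyl carbon one bond beyond that oxygen. On the left-hand side the group stands on an alkene carbon and on the right-hand side on a ring carbon, in both cases directly on an atom whose bonds change, next to C9.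

What is compared throughout is the electronic reaction energy at B3LYP-D3(BJ)/def2-SVP; for both members the reaction energy is taken between the separate, relaxed molecules of the two sides, right-hand side less left-hand side; the structures of reactants and products were optimised once, in the gas phase, and both media use them; reaction energies are ranked with their signs, the more negative being the lower, and not ranked at 1.0 kcal/mol or less apart. For the reaction energy in the gas phase the calculation returns -54.2 kcal/mol for the hydroxymethyl member and -55.6 kcal/mol for the methoxy member; the difference comes to 1.4 kcal/mol, and the lower value belongs to the methoxy member. The reaction energies in a conductor-like polarizable continuum model of toluene are -56.3 kcal/mol (the hydroxymethyl member) and -57.5 kcal/mol (the methoxy member): the methoxy member is lower in reaction energy by 1.2 kcal/mol. The difference, the methoxy member's reaction energy less the hydroxymethyl member's, is itself a reaction energy: that of a formal exchange, the methoxy member's reaction run forwards and the hydroxymethyl member's run backwards. Putting the conductor-like model of toluene in place of the gas phase shifts the hydroxymethyl member's reaction energy by -2.1 kcal/mol and the methoxy member's by -1.9 kcal/mol; with its sign, the difference is -1.4 kcal/mol before and -1.2 kcal/mol after the change, 0.2 kcal/mol apart. The count for this class covers 570 pairs built from 412 reactions: a pair's difference changes by a median of 0.2 kcal/mol, against 1.5 kcal/mol for a reaction energy alone, both as sizes; in eight pairs out of ten the change is 0.5 kcal/mol or less; of 314 pairs with a lower member in the gas phase, that member is still the lower in the conductor-like model of toluene in 302, the other one in none, and the call is too close in 12; this pair was itself counted. If the pair is a new one of this class, the difference in the gas phase is kept as the estimate in the conductor-like model of toluene, with 0.5 kcal/mol either way covering eight cases out of ten; the lower member stays the lower in 302 of 314 pairs that can be ranked; the 0.2 kcal/mol of a difference compares with 1.5 kcal/mol for a reaction energy on its own: at least double; whether the continuum model is right in itself, these counts do not say. For this pair the rule is off by 0.2 kcal/mol, a miss within the 0.5 kcal/mol that covers eight pairs in ten; and the methoxy member keeps the lower reaction energy from the gas phase to the conductor-like model of toluene.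

How often such an estimate holds was counted on some computed cases of the class; for further cases it may hold less often.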